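Which bonds form and which break in the two reactions drawn below, and what does the calculation give for each of them?

The bonds that form and break can be read from the first reaction as drawn, `C=[CH:9][OH:5].CC(O)[C:11](N)=[O:12]>>C=[CH:9][O:12][C:11](N)(C(C)O)[OH:5]`. Two bonds form in it, C11-O5 and O12-C9, and one breaks, C9-O5. C11-O12 drops to a single bond. The molecule on the left of the arrow is vinyl alcohol: a carbon-carbon double bond with a methylene end at one side and C9 at the other, where C9 carries one hydrogen and the hydroxyl oxygen O5. The molecule beside it is an amide. Its carbon C11 bears the amino group, the doubly bound O12 and a side chain, and the side chain is a carbon with a hydroxyl group and a methyl group on it. O5 starts on C9 and ends on C11, with its hydrogen still on it. O12 stays on C11 and gains C9 as a new neighbour. The reacting atoms C9, O5, C11 and O12 form a ring of four atoms at the transition state.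

What stands at the end of the arrow that was absent at the start? C11 now has four single bonds, to the amino nitrogen, to O5, to O12 and to the side chain. The amide carbonyl group is gone, and a hydroxyl group stands on the same carbon as the amino group. O12 has become an ether oxygen between C11 and C9, and C9 with its methylene end forms a vinyl group on that oxygen. The carbon-carbon double bond is there on both sides of the arrow, and so is the side chain with its hydroxyl and methyl groups. Every hydrogen of the drawing ends on the atom that holds it at the start: those of the methylene end, of C9, of O5, of the amino group and of the side chain.

The second reaction is `[H]/N=[CH:7]\C.N[CH:6]=[O:8]>>[H]/N=[C:7](\C)[O:8][CH2:6]N`. Two bonds form in it, H7-C6 and C7-O8, and one breaks, C7-H7. C6-O8 drops to a single bond. The molecule on the left of the arrow is an imine: C7 carries the methyl group and H7, and it is doubly bound to a nitrogen that bears a hydrogen of its own. The molecule beside it is formamide: C6 carries the amino group, a hydrogen of its own and the doubly bound O8. H7 starts on C7 and ends on C6. O8 stays on C6 and gains C7 as a new neighbour. The reacting atoms H7, C7, O8 and C6 form a ring of four atoms at the transition state.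

At the end of the arrow C6 has four single bonds, to the amino nitrogen, to O8 and to two hydrogens, one of which is the former H7. The carbonyl group of formamide is gone. C7 keeps its methyl group and its double bond to nitrogen, and O8 stands where H7 stood. O8 has become the oxygen between C7 and C6.

Both drawings share one outline. In each, two bonds form, one bond breaks, and the carbon-oxygen double bond of an amide group drops to a single bond. In each, the amide oxygen ends bound to a carbon of the molecule on the left. The atom that changes carbons is an oxygen carrying its hydrogen in the first reaction and a hydrogen in the second reaction. The first reaction ends with a carbon-carbon double bond beside the new ether oxygen, the second reaction with a carbon-nitrogen double bond there. Side by side, one or more of the bonds that form or break in the second reaction end at a hydrogen atom, in the first reaction none does; both start from two molecules and end as one; the two are paired because their electronic barriers lie within 5.0 kcal/mol, their heavy atoms within three, they share no molecule and are not of one class.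

All barriers here stand at ωB97M-V/def2-TZVP on geometries from B3LYP-D3(BJ)/def2-SVP in the gas phase; each barrier is counted from the separated molecules. Temperature 298.15 K; zero-point and thermal terms from a frequency calculation at B3LYP-D3(BJ)/def2-SVP. From electronic energy to free energy, the first reaction's barrier in kcal/mol reads 67.4 (electronic energy), 67.8 (zero-point energy added), 66.9 (enthalpy), 80.8 (free energy, harmonic, 1 atm), 78.9 (free energy, low modes after Grimme, 1 M). From electronic energy to free energy, the second reaction's barrier in kcal/mol reads 71.2 (electronic energy), 70.7 (zero-point energy added), 69.5 (enthalpy), 82.9 (free energy, harmonic, 1 atm), 81.1 (free energy, low modes after Grimme, 1 M). Moving the standard state from 1 atm to 1 M lowers both free-energy barriers by 1.9 kcal/mol at 298.15 K (RT ln 24.46): in each reaction two molecules become one saddle point. The low modes' treatment after Grimme moves the first reaction's barrier by about 0.0 and the second's by about 0.0 kcal/mol in the last step, apart from the standard state.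

The second reaction's barrier is the higher in both: by 3.8 kcal/mol in electronic energy and by 2.2 kcal/mol in free energy (low modes after Grimme, 1 M), a gap narrower by 1.6 kcal/mol. Step by step, the first reaction's barrier less the second's changes by +0.9 with zero-point energy, by +0.3 on the way to enthalpy, by +0.5 on the way to free energy and by -0.1 kcal/mol in the last step; a plus raises the first reaction's barrier against the second's. The largest of the four parts is that of zero-point energy; in 57 of every 100 pairs of this kind (a hydrogen at the changing bonds in one reaction alone; both from two molecules to one) chosen as this one is, computed alike, in which one step leads at all, the same step leads. Adding zero-point energy moves the second reaction's barrier by -0.5 and the first reaction's by +0.4 kcal/mol: the second reaction's step is the lower.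

Of the bonds that change, C7-H7 sits in the imine on the left of the arrow, at the carbon that also bears the methyl group. As drawn, the first reaction starts with eleven bonds to hydrogen, the second with eight. The first reaction has eleven modes above 2,500 cm-1 in the two separate molecules and eleven at the saddle point; the second has eight and seven; in both the first count equals the number of bonds to hydrogen atoms; in the second reaction one bond to hydrogen breaks, C7-H7, and one such mode is missing at the saddle point; in the first reaction none breaks and none is missing. The first reaction's zero-point step has 0.0 from the modes above 2,500 cm-1 and +0.4 kcal/mol from all other modes together, the second's -3.8 and +3.3 kcal/mol: the part of the modes above 2,500 cm-1 is the lower in the second reaction. What the modes above 2,500 cm-1 take in the second reaction, all other modes together about give back. The zero-point step is the lower where a hydrogen is among the atoms whose bonds form or break, as in 67 of 100 pairs of this kind; here every pair of the kind is counted, whichever step leads, and only the two zero-point steps are compared.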